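The forecaster's first thought on seeing the structures: the two sides of this step should be equal in energy. The step in question is drawn as `CC(=O)N(C)[C:3]1=[CH:5][C@H:2]([B:7](C)C)[CH:1]=[CH:4]1>>CC(=O)N(C)[C:3]1=[CH:4][C@@H:1]([B:7](C)C)[CH:2]=[CH:5]1`. The step drawn here, read from left to right, is a [1,5]-sigmatropic shift of a boryl group around a cyclopentadiene ring. The two sides of this step are mirror images of one molecule, which a drawing without stereo marks does not show: the step is degenerate.

What can be read off the drawing? On the left, a dimethylboryl group, with B7 as its boron, stands on C2 of a five-membered ring. C3 of that ring carries the nitrogen of an amide group, and this nitrogen also holds a methyl group. The left side has its ring double bonds at C3-C5 and C1-C4. On the right, B7 stands on C1, and the ring double bonds lie at C4-C3 and C2-C5. B7-C1 forms and B7-C2 breaks in the same step.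

What has to be known about the passage from one side to the other? Three things: how high it is, how long the two bonds to boron are at its top, and where on the path that top lies.

The forecaster reasoned that the empty p orbital on boron would let it interact with the ring's pi system as it slid across C1-C2. That contact should stabilise the bridged transition state strongly. The forecaster judged that the two methyl groups would leave the orbital open to the ring. The amide nitrogen on C3 should give some electron density to the diene, and that should lower the barrier a little further. Both partial bonds to boron should be stretched beyond a normal single bond, and both should still be clearly bonding. The forecaster expected one shared distance for B7-C1 and B7-C2. The forecaster reasoned that two ends of equal energy would put the transition state exactly midway. It concluded that the transition state would be central, with boron bridging C1 and C2 symmetrically.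

Each of these claims needs a number behind it. For the energies, what follows is electronic energy at PBE0-D3(BJ)/def2-SVP on geometries from B3LYP-D3(BJ)/def2-SVP in the gas phase wherever nothing else is named, with each barrier counted from the reactant at its lowest located minimum. Do the two sides differ? The step has a 0.0 kcal/mol reaction energy in electronic energy between the separate, relaxed molecules of the two sides at PBE0-D3(BJ)/def2-SVP//B3LYP-D3(BJ)/def2-SVP in the gas phase. How high, then, is the passage between them? The calculation gives a 3.9 kcal/mol barrier in electronic energy above the reactant at its lowest located minimum at PBE0-D3(BJ)/def2-SVP//B3LYP-D3(BJ)/def2-SVP in the gas phase. The blind forecast of 11.0 kcal/mol for the barrier in electronic energy above the reactant at its lowest located minimum at PBE0-D3(BJ)/def2-SVP//B3LYP-D3(BJ)/def2-SVP in the gas phase came out 7.1 kcal/mol too high.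

How long are the bonds to boron? A stretched bond needs a reference, so the ends of the path come into view. The reactant has B7-C2 at 1.61 Å at the reactant end of the path, and the mirror-image side has B7-C1 at 1.62 Å at the product end of the path. At the top of the path, the optimised structure has B7-C1 at 1.79 Å at the transition state. The forecast of 1.92 Å for B7-C1 came out 0.13 Å too long, which counts as a hit. The bond that boron is leaving appears in the same structure as B7-C2 at 1.80 Å. The forecast of 1.92 Å for B7-C2 came out 0.12 Å too long, which counts as a hit.

Where does the top lie on the path? Lengths alone are a thin basis for that question, and two new measures need defining: the charges are IAO charges and the bond orders are of Wiberg's kind, in the IAO basis, at B3LYP-D3(BJ)/def2-SVP. The saddle point has B7-C1 with a bond order of 0.53 at the transition state and B7-C2 with a bond order of 0.51. What of the ring? It has C2-C5 with a bond order of 1.29 and C1-C4 with a bond order of 1.28, along with C4-C3 with a bond order of 1.39 and C3-C5 with a bond order of 1.39.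

Does charge move on the way up? The boron starts with a charge of 0.35 e on B7 at the reactant end of the path and reaches a charge of 0.29 e on B7 at the transition state. The carbon that boron leaves begins with a charge of -0.23 e on C2 at the reactant end of the path and arrives at a charge of -0.19 e on C2 at the transition state. The carbon that receives it begins with a charge of -0.14 e on C1 at the reactant end of the path and arrives at a charge of -0.19 e on C1 at the transition state.

One measure remains, the share of each change already made. B7-C1 stands at 55% of its change in bond order, and B7-C2 stands at 47% of its change in bond order. The two forming and breaking bonds have made 51% of their change in bond order on average, with a synchronicity of 0.93 at the transition state. The blind forecast that the transition state would be central holds: the transition state is central.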